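`C[CH:3]=[N+:1]=[N-:7].Clc1cccc(C[C:8]#[CH:4])c1`

Five atoms, C3, N1, N7, C4 and C8, make up the ring in which the bonds change. The reaction reads `C[CH:3]=[N+:1]=[N-:7].Clc1cccc(C[C:8]#[CH:4])c1>>C[C@@H:3]1[N:1]=[N:7][CH:4]=[C:8]1Cc1cccc(Cl)c1`. As drawn, from left to right, this step is a 1,3-dipolar cycloaddition of a diazo compound to an alkyne. Two bonds form, C3-C8 and N7-C4. C3-N1 drops to a single bond. C8-C4 is drawn as a triple bond on the left and as a double bond on the right. C3 carries the methyl group, and C8 carries the methylene link to the chlorinated ring.

How high is the barrier of this step? What follows is electronic energy at ωB97M-V/def2-TZVP on geometries from B3LYP-D3(BJ)/def2-SVP in the gas phase, with each barrier counted from the separated molecules, wherever nothing else is named. The calculation finds a 13.9 kcal/mol barrier at ωB97M-V/def2-TZVP//B3LYP-D3(BJ)/def2-SVP in the gas phase, in electronic energy, above the separated molecules for this saddle point.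

What becomes of that figure once the vibrations enter? Zero-point energy brings a 15.2 kcal/mol barrier at ωB97M-V/def2-TZVP//B3LYP-D3(BJ)/def2-SVP in the gas phase, in electronic energy with zero-point energy, above the separated molecules. On the geometry's own level, at B3LYP-D3(BJ)/def2-SVP in the gas phase, electronic energy with zero-point energy in place of electronic energy raises the barrier, counted from the separated molecules, by 1.3 kcal/mol.

And enthalpy? Here the saddle point stands at a 14.6 kcal/mol barrier at ωB97M-V/def2-TZVP//B3LYP-D3(BJ)/def2-SVP in the gas phase, in enthalpy, above the separated molecules. The comparison on the geometry's own level is this: at B3LYP-D3(BJ)/def2-SVP in the gas phase, enthalpy in place of electronic energy moves the barrier, counted from the separated molecules, by 0.7 kcal/mol: the two values count as about the same.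

What does free energy make of the same saddle point? Its harmonic form comes out as a 28.1 kcal/mol barrier at ωB97M-V/def2-TZVP//B3LYP-D3(BJ)/def2-SVP in the gas phase, in free energy (harmonic, 1 atm), above the separated molecules. Beside that stands a second view, where at B3LYP-D3(BJ)/def2-SVP in the gas phase, free energy (harmonic, 1 atm) in place of electronic energy raises the barrier, counted from the separated molecules, by 14.2 kcal/mol.

How do the soft vibrations enter? The treatment of low modes after Grimme places the entropy of each vibration between that of a harmonic oscillator and that of a free rotor, nearer the rotor the softer the vibration, while zero-point energy and enthalpy stay harmonic. This treatment yields a 28.8 kcal/mol barrier at ωB97M-V/def2-TZVP//B3LYP-D3(BJ)/def2-SVP in the gas phase, in free energy (low modes after Grimme, 1 atm), above the separated molecules. Its companion on the geometry's own level is a shift: at B3LYP-D3(BJ)/def2-SVP in the gas phase, free energy (low modes after Grimme, 1 atm) in place of electronic energy raises the barrier, counted from the separated molecules, by 14.9 kcal/mol.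

What does the standard state do? The harmonic treatment now gives a 26.2 kcal/mol barrier at ωB97M-V/def2-TZVP//B3LYP-D3(BJ)/def2-SVP in the gas phase, in free energy (harmonic, 1 M), above the separated molecules. With the low modes treated after Grimme, the step has a 26.9 kcal/mol barrier at ωB97M-V/def2-TZVP//B3LYP-D3(BJ)/def2-SVP in the gas phase, in free energy (low modes after Grimme, 1 M), above the separated molecules. In the same way, at B3LYP-D3(BJ)/def2-SVP in the gas phase, free energy (low modes after Grimme, 1 M) in place of electronic energy raises the barrier, counted from the separated molecules, by 13.0 kcal/mol.

What happens when the method of the energy itself changes? Level after level on the same structures (the saddle point and the minima on both sides, from B3LYP-D3(BJ)/def2-SVP), the barrier in electronic energy above the separated molecules in the gas phase reads 10.5 kcal/mol at B3LYP-D3(BJ)/def2-SVP, 8.8 kcal/mol at B3LYP-D3(BJ)/6-31G(d), 12.3 kcal/mol at M06-2X/6-31G(d), 11.7 kcal/mol at PBE0-D3(BJ)/def2-TZVP and 13.9 kcal/mol at ωB97M-V/def2-TZVP. Taken one by one, the shifts begin with the smaller basis: in electronic energy in the gas phase, the change from B3LYP-D3(BJ)/def2-SVP to B3LYP-D3(BJ)/6-31G(d)//B3LYP-D3(BJ)/def2-SVP lowers the barrier, counted from the separated molecules, by 1.7 kcal/mol. Next, in electronic energy in the gas phase, the change from B3LYP-D3(BJ)/def2-SVP to M06-2X/6-31G(d)//B3LYP-D3(BJ)/def2-SVP raises the barrier, counted from the separated molecules, by 1.8 kcal/mol. Finally, in electronic energy in the gas phase, the change from B3LYP-D3(BJ)/def2-SVP to PBE0-D3(BJ)/def2-TZVP//B3LYP-D3(BJ)/def2-SVP raises the barrier, counted from the separated molecules, by 1.2 kcal/mol.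

Where does the step lead? C3, N1, N7, C4 and C8 now stand in a closed ring of five atoms. The path has a reaction energy of -49.4 kcal/mol at B3LYP-D3(BJ)/def2-SVP in the gas phase, in electronic energy, between the minima at the two ends of the path. The step shows a reaction energy of -53.9 kcal/mol at ωB97M-V/def2-TZVP//B3LYP-D3(BJ)/def2-SVP in the gas phase, in electronic energy, between the minima at the two ends of the path.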